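The bonds to be made in `C/[CH:8]=[CH:5]/[CH:1]=[CH:3]/Cl.Clc1cccc(C[CH:2]=[O:6])c1>>C[C@@H:8]1[CH:5]=[CH:1][C@H:3](Cl)[C@H:2](Cc2cccc(Cl)c2)[O:6]1` are C3-C2 and C8-O6. C3 carries the chlorine atom, and C2 is the carbonyl carbon of the aldehyde, which also bears the chlorinated benzyl group. C8 carries the methyl group, and O6 is the carbonyl oxygen. C3-C2 joins carbon to carbon and C8-O6 joins carbon to oxygen, so a ring of six atoms closes in the product: O6, C2, C3, C1, C5 and C8. C2-O6 drops to a single bond. C3-C1 drops to a single bond, C5-C8 drops to a single bond, and C1-C5 rises to a double bond. The step drawn here, read from left to right, is a hetero-Diels-Alder reaction of a diene with a heterodienophile. At the saddle point the reacting atoms form a ring of six atoms, and the transition state is endo.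

The saddle point and the minima on both sides were optimised at B3LYP-D3(BJ)/def2-SVP; every other level named below is a single point on those geometries. What barrier does this step have, what reaction energy goes with it, and how far do the numbers differ from one level to the next? Unless the sentence names something else, read every energy as electronic energy at B3LYP-D3(BJ)/def2-SVP in the gas phase and every barrier as measured from the separated molecules. The geometry's own level assigns the step an 11.1 kcal/mol barrier above the separated molecules, in electronic energy at B3LYP-D3(BJ)/def2-SVP in the gas phase. The same step carries a -29.9 kcal/mol reaction energy between the separate, relaxed molecules of the two sides, in electronic energy at B3LYP-D3(BJ)/def2-SVP in the gas phase.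

Five further levels remain, taken here by name. The first, B3LYP/def2-SVP, shares its basis set with the geometry's own level. This single point yields a 26.3 kcal/mol barrier above the separated molecules, in electronic energy at B3LYP/def2-SVP//B3LYP-D3(BJ)/def2-SVP in the gas phase. In electronic energy in the gas phase, the change from B3LYP-D3(BJ)/def2-SVP to B3LYP/def2-SVP//B3LYP-D3(BJ)/def2-SVP raises the barrier, counted from the separated molecules, by 15.2 kcal/mol. The same single point assigns the step a -20.0 kcal/mol reaction energy between the separate, relaxed molecules of the two sides, in electronic energy at B3LYP/def2-SVP//B3LYP-D3(BJ)/def2-SVP in the gas phase.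

What does another basis set give, in B3LYP/6-31G(d)? That single point delivers a 27.4 kcal/mol barrier above the separated molecules, in electronic energy at B3LYP/6-31G(d)//B3LYP-D3(BJ)/def2-SVP in the gas phase. In electronic energy in the gas phase, the change from B3LYP-D3(BJ)/def2-SVP to B3LYP/6-31G(d)//B3LYP-D3(BJ)/def2-SVP raises the barrier, counted from the separated molecules, by 16.3 kcal/mol. The step then carries a -19.2 kcal/mol reaction energy between the separate, relaxed molecules of the two sides, in electronic energy at B3LYP/6-31G(d)//B3LYP-D3(BJ)/def2-SVP in the gas phase.

A different name enters next. Here the step has a 10.0 kcal/mol barrier above the separated molecules, in electronic energy at PBE0-D3(BJ)/def2-SVP//B3LYP-D3(BJ)/def2-SVP in the gas phase. In electronic energy in the gas phase, the change from B3LYP-D3(BJ)/def2-SVP to PBE0-D3(BJ)/def2-SVP//B3LYP-D3(BJ)/def2-SVP lowers the barrier, counted from the separated molecules, by 1.1 kcal/mol. Its energy balance appears as a -37.2 kcal/mol reaction energy between the separate, relaxed molecules of the two sides, in electronic energy at PBE0-D3(BJ)/def2-SVP//B3LYP-D3(BJ)/def2-SVP in the gas phase.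

Two levels are left, ωB97X-D/6-311+G(d,p) and ωB97X-D/def2-TZVP, which carry one name and two basis sets. The first of them assigns an 18.4 kcal/mol barrier above the separated molecules, in electronic energy at ωB97X-D/6-311+G(d,p)//B3LYP-D3(BJ)/def2-SVP in the gas phase. In electronic energy in the gas phase, the change from B3LYP-D3(BJ)/def2-SVP to ωB97X-D/6-311+G(d,p)//B3LYP-D3(BJ)/def2-SVP raises the barrier, counted from the separated molecules, by 7.3 kcal/mol. Its energy balance appears as a -29.5 kcal/mol reaction energy between the separate, relaxed molecules of the two sides, in electronic energy at ωB97X-D/6-311+G(d,p)//B3LYP-D3(BJ)/def2-SVP in the gas phase. The second assigns a 21.4 kcal/mol barrier above the separated molecules, in electronic energy at ωB97X-D/def2-TZVP//B3LYP-D3(BJ)/def2-SVP in the gas phase. In electronic energy in the gas phase, the change from B3LYP-D3(BJ)/def2-SVP to ωB97X-D/def2-TZVP//B3LYP-D3(BJ)/def2-SVP raises the barrier, counted from the separated molecules, by 10.3 kcal/mol. This last single point gives the step a -27.1 kcal/mol reaction energy between the separate, relaxed molecules of the two sides, in electronic energy at ωB97X-D/def2-TZVP//B3LYP-D3(BJ)/def2-SVP in the gas phase.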